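`CC[C:1]1=[CH:2][CH:8]=[CH:3]C1.N#C[C:6]#[CH:9]`

Which bonds have to be made and which have to go among C1, C2, C3, C6, C8 and C9? Read them off the reaction as drawn: `CC[C:1]1=[CH:2][CH:8]=[CH:3]C1.N#C[C:6]#[CH:9]>>CC[C@@:1]12C[C@@H:3]([CH:8]=[CH:2]1)[C:6](C#N)=[CH:9]2`. As drawn, from left to right, this step is a Diels-Alder reaction with an alkyne as the dienophile.

What do you have on the left? The first molecule is a five-membered carbon ring. C1-C2 and C8-C3 are its double bonds, linked by the single bond C2-C8, and an unlabelled methylene carbon joins C1 to C3. C1 carries an ethyl group, and C3 a hydrogen. In the second molecule, C6 and C9 share a triple bond; C6 carries the cyano group, and C9 a hydrogen.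

And on the right? You have one molecule, with a six-membered ring of C1, C2, C8, C3, C6 and C9 in that order, and the methylene carbon as a bridge between C1 and C3. Which bonds are new? C1-C9 forms, and C3-C6 forms. No pair of atoms loses its bond outright. C1-C2 drops to a single bond, C8-C3 drops to a single bond, C2-C8 rises to a double bond, and C9-C6 drops from a triple to a double bond. In the product, C1 has four carbon neighbours: the ethyl group, the methylene carbon, C2 and C9. C3 has three, the methylene carbon, C8 and C6, beside its hydrogen.

Electronic energies in the gas phase are used throughout; by reaction energy is meant the difference between the separate, relaxed molecules of the two sides; the two levels differ in how the energy is computed, not in the structures: the geometries are those of B3LYP-D3(BJ)/def2-SVP. For this step the calculation gives a reaction energy of -37.7 kcal/mol at B3LYP-D3(BJ)/def2-SVP and of -31.9 kcal/mol at B3LYP-D3(BJ)/def2-TZVP: the reaction energy shifts by +5.8 kcal/mol. Among the 121 steps counted for this class, the shift has its median at +5.7 kcal/mol; +4.9 kcal/mol to +8.3 kcal/mol holds eight of ten; among those counted, this step lies inside that span. With a further step of this class in hand, its reaction energy at B3LYP-D3(BJ)/def2-SVP plus 5.7 kcal/mol stands for the one at B3LYP-D3(BJ)/def2-TZVP, give or take 2.6 kcal/mol, that span's farthest reach from its median; such a margin covers the move from one level to the other and says nothing of the error left at the second. Applied to this step, the rule turns -37.7 kcal/mol into -32.0 kcal/mol (plus 5.7 kcal/mol); at B3LYP-D3(BJ)/def2-TZVP the calculation gives -31.9 kcal/mol; the difference, 0.1 kcal/mol, is inside the margin.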